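I start with the reactant, `c1ccc([C:4](=[O:2])[N-:9][N+:7]#[C:3]c2ccco2)cc1`. C4 carries the phenyl ring and is double-bonded to O2. It is also joined to N9, which bears the formal negative charge. N9 is joined to N7, which bears the formal positive charge. N7 is triple-bonded to C3, and C3 carries the furan ring. O2 and C3 sit at the two ends of this chain.

The step to work through is `c1ccc([C:4](=[O:2])[N-:9][N+:7]#[C:3]c2ccco2)cc1>>c1ccc(-[c:4]2[o:2][c:3](-c3ccco3)[n:7][n:9]2)cc1`. As drawn, from left to right, this step is a ring closure of an N-acyl nitrile imine to a 1,3,4-oxadiazole. The product `c1ccc(-[c:4]2[n:9][n:7][c:3](-c3ccco3)[o:2]2)cc1` holds a five-membered ring. As drawn, C3-O2 is the new bond. C4-O2 drops to a single bond, C3-N7 drops from a triple to a double bond, and N9-C4 rises to a double bond.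

How high is the saddle point on the way to this ring? What becomes of that height as I pass from one kind of energy to the next? From which minimum do I count it?

I need a convention before I quote any energy. Barriers are counted from the reactant at its lowest located minimum; unless something else is named they are given in electronic energy, in the gas phase, at ωB97M-V/def2-TZVP//B3LYP-D3(BJ)/def2-SVP. The ring closure costs a 3.6 kcal/mol barrier in electronic energy above the reactant at its lowest located minimum at ωB97M-V/def2-TZVP//B3LYP-D3(BJ)/def2-SVP in the gas phase.

I now go through the kinds of energy in turn. The saddle point stands at a 3.2 kcal/mol barrier in electronic energy with zero-point energy above the reactant at its lowest located minimum at ωB97M-V/def2-TZVP//B3LYP-D3(BJ)/def2-SVP in the gas phase. Going from electronic energy to electronic energy with zero-point energy at B3LYP-D3(BJ)/def2-SVP in the gas phase moves the barrier, counted from the reactant at its lowest located minimum, by 0.4 kcal/mol, which counts as about the same.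

Enthalpy is my next stop. Here I read a 2.6 kcal/mol barrier in enthalpy above the reactant at its lowest located minimum at ωB97M-V/def2-TZVP//B3LYP-D3(BJ)/def2-SVP in the gas phase.

The free energy of activation is the free-energy gap between the saddle point and the starting minimum at a given temperature and standard state. The calculation gives the step a 4.4 kcal/mol barrier in free energy (harmonic, 1 atm) above the reactant at its lowest located minimum at ωB97M-V/def2-TZVP//B3LYP-D3(BJ)/def2-SVP in the gas phase. Going from electronic energy to free energy (harmonic, 1 atm) at B3LYP-D3(BJ)/def2-SVP in the gas phase moves the barrier, counted from the reactant at its lowest located minimum, by 0.8 kcal/mol, which counts as about the same.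

Then I change the treatment of the low modes. The step now shows a 4.0 kcal/mol barrier in free energy (low modes after Grimme, 1 atm) above the reactant at its lowest located minimum at ωB97M-V/def2-TZVP//B3LYP-D3(BJ)/def2-SVP in the gas phase. Going from electronic energy to free energy (low modes after Grimme, 1 atm) at B3LYP-D3(BJ)/def2-SVP in the gas phase moves the barrier, counted from the reactant at its lowest located minimum, by 0.3 kcal/mol, which counts as about the same.

The standard state is the last thing to change. With the harmonic treatment I have a 4.4 kcal/mol barrier in free energy (harmonic, 1 M) above the reactant at its lowest located minimum at ωB97M-V/def2-TZVP//B3LYP-D3(BJ)/def2-SVP in the gas phase. With the low modes treated as before, I have a 4.0 kcal/mol barrier in free energy (low modes after Grimme, 1 M) above the reactant at its lowest located minimum at ωB97M-V/def2-TZVP//B3LYP-D3(BJ)/def2-SVP in the gas phase.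

That leaves the starting point of the count. There is one reactant here, and the minimum at the reactant end of the path is a zero of its own. From that minimum I read a 3.6 kcal/mol barrier in electronic energy above the minimum at the reactant end of the path at ωB97M-V/def2-TZVP//B3LYP-D3(BJ)/def2-SVP in the gas phase.

Now I turn to where the step leads. The closure has a reaction energy of -31.4 kcal/mol in electronic energy between the minima at the two ends of the path at B3LYP-D3(BJ)/def2-SVP in the gas phase. It also has a reaction energy of -41.0 kcal/mol in electronic energy between the minima at the two ends of the path at ωB97M-V/def2-TZVP//B3LYP-D3(BJ)/def2-SVP in the gas phase.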